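`CS[C:9](=[S:3])[O:4][C@@:1]1(c2ccc(C#N)cc2)CC[CH2:6]1`

A: Start at C1 in the reactant. It carries O4, a benzene ring with a cyano group in the para position, and two carbons of a four-membered ring. O4 is bonded to C9, which bears S3 as a doubly bonded sulfur and also a methylthio group. C6, the ring neighbour of C1, carries H6.

B: So S3 and H6 are the atoms to watch. Write the step out.

A: Drawn in full, it is `CS[C:9](=[S:3])[O:4][C@@:1]1(c2ccc(C#N)cc2)CC[CH2:6]1>>CS[C:9]([SH:3])=[O:4].N#Cc1ccc([C:1]2=[CH:6]CC2)cc1`.

B: Which bonds change?

A: H6-S3 forms, while H6-C6 and C1-O4 break. C6-C1 rises to a double bond, O4-C9 rises to a double bond, and C9-S3 drops to a single bond.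

The step drawn here, read from left to right, is a Chugaev elimination.

B: What is the shape at the saddle point, and where was it located?

A: There the reacting atoms form a ring of six atoms: H6, S3, C9, O4, C1 and C6. The saddle point and the minima on both sides were optimised at B3LYP-D3(BJ)/def2-SVP, and each other level is a single point on those geometries.

B: Two questions, then. How high is the barrier at each level, and how far does each number lie from the one at the geometry's own level?

A: First the convention: the level is B3LYP-D3(BJ)/def2-SVP in the gas phase, the energies are given in electronic energy and a barrier is counted from the reactant at its lowest located minimum, unless something else is named. For this saddle point, the calculation finds a 25.1 kcal/mol barrier above the reactant at its lowest located minimum, in electronic energy at B3LYP-D3(BJ)/def2-SVP in the gas phase.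

B: Keep the hybrid of that level and change the basis set.

A: That single point gives a 23.9 kcal/mol barrier above the reactant at its lowest located minimum, in electronic energy at B3LYP-D3(BJ)/def2-TZVP//B3LYP-D3(BJ)/def2-SVP in the gas phase.

B: And the other three levels?

A: One of them yields a 29.1 kcal/mol barrier above the reactant at its lowest located minimum, in electronic energy at PBE0-D3(BJ)/def2-SVP//B3LYP-D3(BJ)/def2-SVP in the gas phase. Another comes out at a 30.1 kcal/mol barrier above the reactant at its lowest located minimum, in electronic energy at ωB97X-D/6-311+G(d,p)//B3LYP-D3(BJ)/def2-SVP in the gas phase. The remaining one stands at a 34.0 kcal/mol barrier above the reactant at its lowest located minimum, in electronic energy at M06-2X/6-311+G(d,p)//B3LYP-D3(BJ)/def2-SVP in the gas phase.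

B: Now the two ends of the step, in the same order of levels.

A: The starting entry is a reaction energy that comes to 12.2 kcal/mol between the separate, relaxed molecules of the two sides, in electronic energy at B3LYP-D3(BJ)/def2-SVP in the gas phase. Its single-point partner has a reaction energy that comes to 6.9 kcal/mol between the separate, relaxed molecules of the two sides, in electronic energy at B3LYP-D3(BJ)/def2-TZVP//B3LYP-D3(BJ)/def2-SVP in the gas phase. Then come a reaction energy that comes to 15.2 kcal/mol between the separate, relaxed molecules of the two sides, in electronic energy at PBE0-D3(BJ)/def2-SVP//B3LYP-D3(BJ)/def2-SVP in the gas phase and a reaction energy that comes to 10.1 kcal/mol between the separate, relaxed molecules of the two sides, in electronic energy at ωB97X-D/6-311+G(d,p)//B3LYP-D3(BJ)/def2-SVP in the gas phase. The list closes with a reaction energy that comes to 12.9 kcal/mol between the separate, relaxed molecules of the two sides, in electronic energy at M06-2X/6-311+G(d,p)//B3LYP-D3(BJ)/def2-SVP in the gas phase.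

B: Back to the barrier. Set each level against the geometry's own, starting with the change of basis set.

A: For that pair, going from B3LYP-D3(BJ)/def2-SVP to B3LYP-D3(BJ)/def2-TZVP//B3LYP-D3(BJ)/def2-SVP, in electronic energy in the gas phase, lowers the barrier, counted from the reactant at its lowest located minimum, by 1.2 kcal/mol.

B: The next one?

A: For the second pair, going from B3LYP-D3(BJ)/def2-SVP to PBE0-D3(BJ)/def2-SVP//B3LYP-D3(BJ)/def2-SVP, in electronic energy in the gas phase, raises the barrier, counted from the reactant at its lowest located minimum, by 4.0 kcal/mol.

B: And the third?

A: Here, going from B3LYP-D3(BJ)/def2-SVP to ωB97X-D/6-311+G(d,p)//B3LYP-D3(BJ)/def2-SVP, in electronic energy in the gas phase, raises the barrier, counted from the reactant at its lowest located minimum, by 5.0 kcal/mol.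

B: That leaves one.

A: For the last pair, going from B3LYP-D3(BJ)/def2-SVP to M06-2X/6-311+G(d,p)//B3LYP-D3(BJ)/def2-SVP, in electronic energy in the gas phase, raises the barrier, counted from the reactant at its lowest located minimum, by 8.9 kcal/mol.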